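`CC(=O)N[c:3]1o[cH:8][cH:4][cH:2]1.C[N:7]=[O:5]>>CC(=O)N[C@@:3]12O[C@@H:8]([CH:4]=[CH:2]1)[N:7](C)[O:5]2` As drawn, a furan bearing an acetamido group on a ring carbon beside the ring oxygen meets nitrosomethane, and the product is an oxygen-bridged bicycle that holds one ring double bond. Two bonds form, C8-N7 and C3-O5. For the complex of furan and nitroso compound, at the reactant end of the path the two partners lie side by side in one complex.

In the order reactant end of the path, transition state, product end, the bonds that change have these Wiberg orders (IAO basis, at B3LYP-D3(BJ)/def2-SVP): C8-N7 0.01, 0.64, 0.97; C3-O5 0.00, 0.25, 0.85; C4-C2 1.24, 1.62, 1.91; C8-C4 1.66, 1.17, 0.99; C2-C3 1.56, 1.20, 0.95; N7-O5 1.91, 1.33, 0.94.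

C8 is the unsubstituted furan carbon beside the ring oxygen, and N7 is the nitroso nitrogen that carries the methyl group; C3 is the furan carbon that bears the acetamido nitrogen, and O5 is the nitroso oxygen. In the exo transition state, whose reacting atoms form a ring of six atoms, of the bonds that form or break, C8-N7, which forms, has come furthest at the transition state, 66% of its change in bond order, and C3-O5, which forms, least, 29%. Over the bonds that form or break (C8-N7 and C3-O5), and not over those that only change their order, the synchronicity at the transition state comes to 0.61; at 1 all of them would have gone through the same share of their change in bond order.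

In e, and once more in the order reactant end of the path, transition state, product end, the labelled atoms bear these IAO charges, at B3LYP-D3(BJ)/def2-SVP: C8 0.01, 0.11, 0.16; C4 -0.19, -0.14, -0.14; C2 -0.23, -0.16, -0.16; C3 0.25, 0.32, 0.46; N7 0.09, 0.00, -0.10; O5 -0.24, -0.44, -0.36.

O5 is terminal in the nitroso group as drawn and is joined to both N7 and C3 in the bicycle. The calculation finds that among the labelled atoms O5 has become more negative by 0.20 e on the way to the transition state, more than any other. C8 carries one hydrogen throughout and stands between the ring oxygen and N7 in the product; on the way to the transition state C8 has become more positive by 0.10 e: the largest such shift among the labelled atoms. Reactant end of the path, transition state, product end: in that order, the sum of the Wiberg orders of the changing bonds that end at one atom: O5 (C3-O5 and N7-O5): 1.91, 1.58, 1.79, the transition state's the lowest of the three; C8 (C8-N7 and C8-C4): 1.67, 1.81, 1.96, the transition state's neither the lowest nor the highest of the three by as much as 0.10.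

For the addition of the nitroso group across the furan carbons the computed path has a barrier of 20.8 kcal/mol in electronic energy above the separated molecules at ωB97M-V/def2-TZVP//B3LYP-D3(BJ)/def2-SVP in the gas phase.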